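In `N#CC[C:7](CC#N)=[S:10]` the thiocarbonyl carbon C7 carries two cyanomethyl groups and is double-bonded to the sulfur S10. In `Clc1ccc([C:3](=[O:1])[O:8][OH:5])cc1` the carbon C3 carries the carbonyl oxygen O1, a benzene ring with chlorine para to C3, and the peroxy oxygen O8; O8 is bonded to O5, and O5 carries the hydrogen H5. The reaction as drawn is `N#CC[C:7](CC#N)=[S:10].Clc1ccc([C:3](=[O:1])[O:8][OH:5])cc1>>N#CC[C:7](CC#N)=[S:10]=[O:5].Clc1ccc([C:3]([OH:1])=[O:8])cc1`. The step drawn here, read from left to right, is an oxidation of a thiocarbonyl compound at sulfur to a sulfine (a thiocarbonyl oxide) by a peracid.

Reading the two sides against each other, S10-O5 and H5-O1 are the two bonds that form, and O5-H5 and O5-O8 are the two that break. O5 thus ends on S10, and H5 ends on O1. In the same step O8-C3 rises to a double bond and C3-O1 drops to a single bond, so that in `[O:8]=[C:3]([OH:1])c1ccc(Cl)cc1` O8 is the doubly bonded oxygen and O1 carries the former H5. In `N#CC[C:7](CC#N)=[S:10]=[O:5]` S10 is bonded to C7 and O5.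

The drawing leaves the energies open. How high does the saddle point of this step lie above the separated molecules, and how far does that number differ from level to level? What does the energy between the two sides come to at each level? The saddle point and the minima on both sides were optimised at B3LYP-D3(BJ)/def2-SVP in the gas phase, and every other level named below is a single point on those geometries. Unless something else is named, an energy here is an electronic energy at B3LYP-D3(BJ)/def2-SVP in the gas phase, and a barrier is counted from the separated molecules.

The first single point exchanges the basis set alone, and in electronic energy in the gas phase, the change from B3LYP-D3(BJ)/def2-SVP to B3LYP-D3(BJ)/6-31G(d)//B3LYP-D3(BJ)/def2-SVP moves the barrier, counted from the separated molecules, by 0.1 kcal/mol, which counts as about the same. The second keeps that basis set and exchanges the method, and in electronic energy in the gas phase, the change from B3LYP-D3(BJ)/def2-SVP to M06-2X/6-31G(d)//B3LYP-D3(BJ)/def2-SVP raises the barrier, counted from the separated molecules, by 14.4 kcal/mol. The third stays with that method on another basis set, and in electronic energy in the gas phase, the change from B3LYP-D3(BJ)/def2-SVP to M06-2X/def2-TZVP//B3LYP-D3(BJ)/def2-SVP raises the barrier, counted from the separated molecules, by 14.7 kcal/mol. The fourth keeps this basis set under another method, and in electronic energy in the gas phase, the change from B3LYP-D3(BJ)/def2-SVP to PBE0-D3(BJ)/def2-TZVP//B3LYP-D3(BJ)/def2-SVP raises the barrier, counted from the separated molecules, by 4.1 kcal/mol. The fifth has a method and a basis set of its own, and in electronic energy in the gas phase, the change from B3LYP-D3(BJ)/def2-SVP to ωB97X-D/6-311+G(d,p)//B3LYP-D3(BJ)/def2-SVP raises the barrier, counted from the separated molecules, by 9.1 kcal/mol.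

Now the barriers themselves. Keeping the structures of the saddle point and of the minima on both sides as B3LYP-D3(BJ)/def2-SVP gave them, the barrier in electronic energy above the separated molecules in the gas phase is 8.6 kcal/mol at B3LYP-D3(BJ)/def2-SVP, 8.7 kcal/mol at B3LYP-D3(BJ)/6-31G(d), 23.0 kcal/mol at M06-2X/6-31G(d), 23.3 kcal/mol at M06-2X/def2-TZVP, 12.7 kcal/mol at PBE0-D3(BJ)/def2-TZVP and 17.7 kcal/mol at ωB97X-D/6-311+G(d,p).

The reaction energies take the same order of levels, again with the geometries' own level at the head. For that level the calculation finds a reaction energy of -39.6 kcal/mol in electronic energy between the separate, relaxed molecules of the two sides at B3LYP-D3(BJ)/def2-SVP in the gas phase. The single point with the basis set alone exchanged has a reaction energy of -38.1 kcal/mol in electronic energy between the separate, relaxed molecules of the two sides at B3LYP-D3(BJ)/6-31G(d)//B3LYP-D3(BJ)/def2-SVP in the gas phase. The next two single points have a reaction energy of -36.8 kcal/mol in electronic energy between the separate, relaxed molecules of the two sides at M06-2X/6-31G(d)//B3LYP-D3(BJ)/def2-SVP in the gas phase and a reaction energy of -50.5 kcal/mol in electronic energy between the separate, relaxed molecules of the two sides at M06-2X/def2-TZVP//B3LYP-D3(BJ)/def2-SVP in the gas phase. The remaining two have a reaction energy of -53.1 kcal/mol in electronic energy between the separate, relaxed molecules of the two sides at PBE0-D3(BJ)/def2-TZVP//B3LYP-D3(BJ)/def2-SVP in the gas phase and a reaction energy of -41.2 kcal/mol in electronic energy between the separate, relaxed molecules of the two sides at ωB97X-D/6-311+G(d,p)//B3LYP-D3(BJ)/def2-SVP in the gas phase. Outside that comparison, ωB97M-V/def2-TZVP, which benchmarks usually find more accurate, gives this step a barrier of 19.9 kcal/mol and a reaction energy of -50.8 kcal/mol on the same geometries.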